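Keep your eye on the new bond and the lost bond in this step: `[Pd+:3]([c:5]1ccc2c(ccn2C(=O)/C=C/c2ccccc2)c1)(<-[P:4](C(C)C)(C(C)C)C(C)C)<-[OH:6][B-:2](O)(O)[c:1]1cccs1>>[Pd:3]([c:5]1ccc2c(ccn2C(=O)/C=C/c2ccccc2)c1)(<-[P:4](C(C)C)(C(C)C)C(C)C)([c:1]1cccs1)<-[OH:6][B:2](O)O` One bond is made, Pd3-C1, and one is lost, C1-B2. The step is a transmetalation from a bound boronate. Only this step of the coupling was computed, starting from the bound boronate. At the start, Pd3 carries a positive charge and holds C5 of the indole ring, whose nitrogen bears the cinnamoyl group, along with P4 and O6. P4 belongs to triisopropylphosphine. O6 is a hydroxy oxygen bridging Pd3 and B2. B2 carries a negative charge and holds O6, C1 of the thiophene ring and its other hydroxy groups. At the end, the thiophene ring sits on Pd3 through C1, both charges are gone, and the boric acid unit remains attached to Pd3 through O6.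

Before any calculation, the forecaster looked only at the drawing. The forecaster read the start as an internal ion pair, a cationic palladium with an open site and an anionic tetrahedral boron held together by the O6 bridge, and judged the electron-rich thiophene ring already nucleophilic at C1. The forecaster pictured a shift through a ring of Pd3, O6, B2 and C1, with C1 sliding from boron to palladium while B2 flattens toward a neutral trigonal unit. O6 was expected to stay as a weak donor, its bond to Pd3 stretching under the strong pull of C5 opposite it, and the isopropyl groups were thought to crowd the site only modestly. The barrier was judged small, since the charges cancel and the ring is a good donor, though ring strain and stretching the carbon-boron bond still cost something. Charge neutralization was taken to favour the product strongly, with some of that given back by the placement of C1 and by a weakly held boric acid. The saddle was placed early to central, with the forming bond still long and the breaking bond stretched only moderately.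

Here is what came out. Gas phase and electronic energy hold throughout, and the start of the step is the zero; a free energy is named as such. OrbMol v2 mimics ωB97M-V/def2-TZVPD; it is a neural network potential and no DFT calculation; only one starting conformer was followed. The step has a barrier of 11.3 kcal/mol in electronic energy. Beside it stands a free energy barrier of 10.0 kcal/mol at 298 K, low modes after Grimme. The guess for the barrier, 10.0 kcal/mol, lay 1.3 kcal/mol too low. The same saddle point gives 12.8 kcal/mol in electronic energy for the reverse step. Counted from the start, the final form is 1.5 kcal/mol lower in electronic energy. The free energy of the step comes to -2.8 kcal/mol. For end minus start the guess was -17.0 kcal/mol, 15.5 kcal/mol too low.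

Now the geometry. At the saddle point C1 stands opposite P4, and O6 opposite C5. At the saddle point Pd3-C1 comes to 2.14 Å; it is 2.36 Å before the step and 2.04 Å after the step. The forecast of 2.25 Å for the forming bond at the saddle point was 0.11 Å too long. Before the step C1-B2 is 1.65 Å, at the saddle point 2.01 Å. For the breaking bond at the saddle point the guess was 1.80 Å, 0.21 Å too short. Turn next to the bridge and its boron. At the saddle point B2-O6 comes to 1.47 Å; it is 1.53 Å before the step and 1.40 Å after the step. The sum of the three oxygen-boron-oxygen angles at B2 moves from 331° through 343° at the saddle point to 360°. Last, the ligands on palladium. Pd3-P4 goes from 2.28 Å before the step to 2.32 Å at the saddle point and to 2.39 Å after the step. Before the step Pd3-O6 is 2.16 Å, at the saddle point 2.19 Å.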